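The bonds to make and break stand in the drawing, `CC(=O)c1ccc([S@:1]([CH2:8][CH:9]=[CH2:6])=[O:4])cc1>>CC(=O)c1ccc([S:1][O:4][CH2:6][CH:9]=[CH2:8])cc1`: C6-O4 is the new bond, and C8-S1 is the one that breaks. The step drawn here, read from left to right, is a [2,3]-sigmatropic rearrangement of an allylic sulfoxide or selenoxide (the Mislow-Evans type).

What do you have on the left? A sulfoxide, `[CH2:6]=[CH:9][CH2:8][S@:1](=[O:4])c1ccc(C(C)=O)cc1`. Sulfur S1 carries three groups: the oxygen O4, drawn with a double bond; a benzene ring with an acetyl group para to sulfur; and an allyl chain, attached through its methylene carbon C8. That chain runs from C8 to C9 and on to the terminal methylene carbon C6, with its double bond between C9 and C6. S1 is drawn with a defined configuration.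

And on the right? A sulfenate ester, `[CH2:8]=[CH:9][CH2:6][O:4][S:1]c1ccc(C(C)=O)cc1`. Here S1 has two partners, the aryl ring and O4, and its mark of configuration is gone. O4 links sulfur to C6. What becomes of the other bonds? S1-O4 drops to a single bond, C6-C9 drops to a single bond, and C9-C8 rises to a double bond. C8 is now the terminal methylene carbon of the allyl chain, and C6 is the methylene carbon bearing oxygen. At the transition state, you have a ring of five atoms: S1, O4, C6, C9 and C8.

The comparison is of electronic energies in the gas phase; one set of geometries, optimised at B3LYP-D3(BJ)/def2-SVP, serves both levels; by reaction energy is meant the difference between the reactant and the product, each at its lowest located minimum. At B3LYP-D3(BJ)/def2-SVP this step's reaction energy is -10.6 kcal/mol; at ωB97M-V/def2-TZVP it is -0.4 kcal/mol, a shift of +10.2 kcal/mol. Over 139 counted steps of this class, the shift has a median of +8.8 kcal/mol, eight of ten from +2.1 kcal/mol to +10.7 kcal/mol; this step is among those counted and lies inside that span. With a further step of this class in hand, the class's rule gives that step's reaction energy at ωB97M-V/def2-TZVP as the one at B3LYP-D3(BJ)/def2-SVP plus 8.8 kcal/mol, usually to within 6.7 kcal/mol, as far as that span reaches from the median; the margin is on the shift between the two levels alone, not on how accurate either level is. This step by the rule: -10.6 kcal/mol plus 8.8 kcal/mol comes to -1.8 kcal/mol, against -0.4 kcal/mol at ωB97M-V/def2-TZVP, a gap of 1.4 kcal/mol, inside the margin.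

How often such an estimate holds was counted on some computed cases of the class; for further cases it may hold less often.

In solution an allylic sulfoxide is as a rule more stable than its sulfenate, so that rearrangement usually runs slightly uphill.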